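Start with what is drawn. In `C[O:7][N:2]=O` the oxygen O7 carries a methyl group on one side and the nitrogen N2 on the other, and N2 is double-bonded to a second oxygen that takes no part in the exchange. In `C#[CH:6]` the carbon C6 is one end of a triple bond and carries the hydrogen H6. The products are `C[OH:7]` and `C#[C:6][N:2]=O`. Four bonds are involved. N2-C6 forms and O7-H6 forms, while C6-H6 breaks and O7-N2 breaks. The four reacting atoms N2, C6, H6 and O7 make up a ring of four atoms at the transition state.

What would one expect from these drawings alone? The forecaster reasoned that the link between oxygen and nitrogen in the nitrite is the weakest of the bonds in play, and that the bond from the alkyne carbon to its hydrogen is the stiffest. It reasoned that the nitrogen should therefore lean onto the alkyne carbon and slacken its tie to oxygen at the outset, and that the hydrogen would move only afterwards. The forecaster expected the new bond from nitrogen to carbon to change before the bond from carbon to hydrogen. The forecaster pictured a path in two stages over one saddle, with nitrogen moving in the opening stage and the hydrogen expected to hop in the closing one. The forecaster judged that the bonds given up and the bonds gained should roughly balance, so that the transition state would sit in the middle of the path. For the barrier, it thought that a four-membered arrangement that has to split so stiff a bond should cost a great deal.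

Now the path itself, from the reactant end. Two conventions come in here: bond orders are Wiberg bond orders in the IAO basis, and barriers are counted from the complex of the two partners; unless something else is named they are given in electronic energy, in the gas phase, at B3LYP-D3(BJ)/def2-SVP. At the reactant end the thing to look at is how the four ring atoms stand to each other: at 1% of the stretch of the path in which the bonds change the electronic energy at B3LYP-D3(BJ)/def2-SVP in the gas phase is 10.1 kcal/mol above the complex of the two partners, with N2-C6 at 2.64 Å (bond order 0.02), O7-H6 at 1.98 Å (0.03), C6-H6 at 1.07 Å (0.91), O7-N2 at 1.59 Å (0.86).

Where along this stretch is the top? The calculation places it as follows: the transition state lies at 47% of the stretch of the path in which the bonds change. On its position, the blind forecast that the transition state would be central holds: judged by how far the bond changes have come, the transition state is central. The climb to that point comes out as a barrier of 41.0 kcal/mol in electronic energy above the complex of the two partners at B3LYP-D3(BJ)/def2-SVP in the gas phase. With single-point energies on the same geometries the calculation gives a barrier of 48.6 kcal/mol in electronic energy above the complex of the two partners at ωB97M-V/def2-TZVP//B3LYP-D3(BJ)/def2-SVP in the gas phase. On the height, the blind forecast of 55.0 kcal/mol for the barrier in electronic energy above the complex of the two partners at B3LYP-D3(BJ)/def2-SVP in the gas phase came out 14.0 kcal/mol too high.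

Next, how do the four bonds share out the work? For the hydrogen, along the path C6-H6 and O7-H6 change together. For the nitrogen, along the path O7-N2 changes before N2-C6. On the sequence, the blind forecast that N2-C6 would change before C6-H6 along the path does not hold: along the path C6-H6 changes before N2-C6. On the profile, the forecast that the path would run in two stages does not hold: the path has a single stage.

What remains is the product end, where the question is what N2 and H6 are now attached to: at 99% of the stretch of the path in which the bonds change the electronic energy at B3LYP-D3(BJ)/def2-SVP in the gas phase is 18.2 kcal/mol above the complex of the two partners, with N2-C6 at 1.55 Å (bond order 0.99), O7-H6 at 0.97 Å (0.85), C6-H6 at 2.28 Å (0.02), O7-N2 at 2.30 Å (0.08).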